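`[N-:2]=[N+:5]=[O:3].Fc1cc(F)cc(C[C:6]#[CH:9])c1>>Fc1cc(F)cc(C[c:6]2[o:3][n:5][n:2][cH:9]2)c1`

`[N-:2]=[N+:5]=[O:3].COc1ccc(C[C:6]#[CH:9])cc1>>COc1ccc(C[c:6]2[o:3][n:5][n:2][cH:9]2)cc1`

One class holds both reactions shown: taken from left to right as drawn, either one is a 1,3-dipolar cycloaddition of nitrous oxide to an alkyne.

Nitrous oxide stands on the left-hand side of the 3,5-difluorophenyl member and of the 4-methoxyphenyl member alike, as the open chain N2-N5-O3, with a positive formal charge on N5 and a negative one on N2. Beside it stands a terminal alkyne in each member: C9 bears a hydrogen, and C6 bears a methylene carbon, which links the triple bond to an aryl ring. On the right-hand side of each member one molecule remains, with a five-membered ring of C6, O3, N5, N2 and C9. O3-C6 and N2-C9 form, and these two new bonds close the ring. No bond is lost outright, and the formal charges on N2 and N5 are gone. C6-C9, a triple bond on the left-hand side, and O3-N5 and N5-N2, drawn double there, are ring bonds on the right-hand side. The changed group is the aryl ring: the 3,5-difluorophenyl member has a fluorine on each meta position, the 4-methoxyphenyl member a methoxy group on the para position. On either side this ring lies further off from the atoms whose bonds change: it is on the methylene carbon, and that carbon is on C6.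

Two reaction energies within 1.0 kcal/mol of each other are too close to call; otherwise the more negative one is named as the lower; the four reaction energies are electronic energies, computed at B3LYP-D3(BJ)/def2-SVP; the same structures, those optimised in the gas phase, are used in both media; for both members the reaction energy is taken between the separate, relaxed molecules of the two sides, right-hand side less left-hand side.

In the gas phase, -45.6 kcal/mol is computed as the reaction energy of the 3,5-difluorophenyl member, -47.4 kcal/mol as that of the 4-methoxyphenyl member; the 4-methoxyphenyl member's reaction energy is the lower of the two, by 1.8 kcal/mol.

For the reaction energy in a conductor-like polarizable continuum model of toluene the calculation returns -46.0 kcal/mol for the 3,5-difluorophenyl member and -47.6 kcal/mol for the 4-methoxyphenyl member; the difference comes to 1.6 kcal/mol, and the lower value belongs to the 4-methoxyphenyl member.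

Subtracting the 3,5-difluorophenyl member's reaction energy from the 4-methoxyphenyl member's gives the energy of a formal exchange: the 4-methoxyphenyl member's reaction forwards, the 3,5-difluorophenyl member's backwards.

The 3,5-difluorophenyl member's reaction energy shifts by -0.4 kcal/mol between the gas phase and the conductor-like model of toluene; the 4-methoxyphenyl member's shifts by -0.2 kcal/mol: the difference goes from -1.8 kcal/mol to -1.6 kcal/mol, a change of 0.2 kcal/mol.

From 31 reactions of this class 30 pairs were formed and counted: the median shift of a reaction energy is 0.2 kcal/mol in size, the median change of a difference 0.2 kcal/mol; eight in ten differences change by 0.4 kcal/mol or less; a lower member can be named in the gas phase in 13 pairs: in the conductor-like model of toluene the same member is lower in 10, the other in none, and the call is too close in 3; this pair is one of the pairs counted for the class.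

If a further pair from the class is to be judged, estimate the difference in the conductor-like model of toluene by the one in the gas phase; eight times out of ten the two lie within 0.4 kcal/mol; the ranking is kept in 10 of 13 ranked pairs; here the difference is no steadier than a single reaction energy, whose median shift is 0.2 kcal/mol against 0.2 kcal/mol; the accuracy of the continuum model is not what these counts test.

Carried over unchanged, this pair's difference would be off by 0.2 kcal/mol, within the 0.4 kcal/mol allowed; in the gas phase as in the conductor-like model of toluene, the lower reaction energy belongs to the 4-methoxyphenyl member.

How often such an estimate holds was counted on some computed cases of the class; for further cases it may hold less often.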